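`COC[C:5](=[O:8])[CH:7]=[C:2]=[O:1].C[C:10]#[CH:6]`

In the alpha-oxoketene, a methoxymethyl group sits on the ketone carbon C5, which carries the carbonyl oxygen O8 and is bonded to C7. C7 bears one hydrogen atom and is double-bonded to C2, and C2 is double-bonded to O1, which completes the ketene unit. In propyne, the alkyne carbon C10 carries a methyl group and the alkyne carbon C6 carries a hydrogen atom. The reaction as drawn is `COC[C:5](=[O:8])[CH:7]=[C:2]=[O:1].C[C:10]#[CH:6]>>COC[c:5]1[o:8][cH:6][c:10](C)[c:2](=[O:1])[cH:7]1`. The step drawn here, read from left to right, is a [4+2] cycloaddition of an alpha-oxoketene with an alkyne to a 4H-pyran-4-one.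

The product is one molecule with a six-membered ring, made up of O8, C6, C10, C2, C7 and C5. O8 is the ring oxygen, and C2 is a ring ketone carbon bearing O1. Two bonds are new on the product side. O8-C6 joins the ketone oxygen to the hydrogen-bearing alkyne carbon, and C2-C10 joins the central ketene carbon to the methyl-bearing alkyne carbon. No bond between the labelled atoms is gone. O8-C5 drops to a single bond, C7-C2 drops to a single bond, and C5-C7 rises to a double bond. C6-C10, a triple bond in propyne, is a double bond in the ring.

All energies are electronic energies in the gas phase; by reaction energy is meant the difference between the separate, relaxed molecules of the two sides; the geometries come from B3LYP-D3(BJ)/def2-SVP and stay the same at both levels. From B3LYP-D3(BJ)/def2-SVP to B3LYP-D3(BJ)/def2-TZVP this step's reaction energy goes from -58.6 kcal/mol to -51.0 kcal/mol; that is a shift of +7.6 kcal/mol. For this class (277 counted steps), the shift has its median at +7.7 kcal/mol; +7.0 kcal/mol to +8.8 kcal/mol holds eight of ten; among those counted, this step lies inside that span. For a further step of this class, its reaction energy at B3LYP-D3(BJ)/def2-SVP plus 7.7 kcal/mol stands for the one at B3LYP-D3(BJ)/def2-TZVP, give or take 1.1 kcal/mol (how far that span reaches from its median); the margin tells how well the one level can stand in for the other in this class, not how accurate either is. For this step the rule yields -58.6 kcal/mol plus 7.7 kcal/mol, that is -50.9 kcal/mol; at B3LYP-D3(BJ)/def2-TZVP the calculation gives -51.0 kcal/mol, 0.1 kcal/mol away, inside the margin.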